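This case has two reactions: the trimethylsiloxy member `C[Si](C)(C)O[C:7]1=[C:1](C)[CH2:10][CH:11]=[CH:9][CH2:6]1>>C[Si](C)(C)O[c:7]1[c:1](C)[cH:10][cH:11][cH:9][cH:6]1.[H][H]` and the pentafluorophenyl member `C[C:1]1=[C:7](c2c(F)c(F)c(F)c(F)c2F)[CH2:6][CH:9]=[CH:11][CH2:10]1>>C[c:1]1[c:7](-c2c(F)c(F)c(F)c(F)c2F)[cH:6][cH:9][cH:11][cH:10]1.[H][H]`.

Taken from left to right as drawn, each of the two reactions is a loss of dihydrogen from a cyclohexa-1,4-diene to an arene.

What stays the same in both members is the ring: six carbon atoms in the order C7, C1, C10, C11, C9, C6, with a methyl group on C1, H6 on C6 and H10 on C10. On the left-hand side of each reaction stands one molecule, the diene, with double bonds at C7-C1 and C11-C9 and with C10 and C6 as its ring methylene carbons. On the right-hand side stand two molecules, the arene and dihydrogen. The right-hand side has the new bond H6-H10, and the bonds C6-H6 and C10-H10 are gone. The ring bonds C6-C7, C6-C9, C1-C10 and C10-C11, drawn single on the left, gain double-bond character in the arene, and C7-C1 and C11-C9, drawn double on the left, are arene ring bonds on the right.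

The one group that is changed stands on C7. In the trimethylsiloxy member an oxygen atom joins C7 to the silicon of the trimethylsilyl unit, and in the pentafluorophenyl member a carbon of the pentafluorophenyl ring is bonded directly to C7. On the left-hand side C7 is a doubly bonded ring carbon, and on the right-hand side it is an arene carbon. The group thus stands on an atom whose ring bonds change, next to C6, which gives up H6, and two ring bonds away from C10, which gives up H10.

A difference of 1.0 kcal/mol or less is too close to call; above that, the lower reaction energy is the more negative or less positive one; the same structures, those optimised at B3LYP-D3(BJ)/def2-SVP, are used at both levels; the reaction energies compared are electronic ones, for the gas phase; for both members the reaction energy is taken between the separate, relaxed molecules of the two sides, right-hand side less left-hand side.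

At B3LYP-D3(BJ)/def2-SVP the reaction energy of the trimethylsiloxy member is -1.4 kcal/mol and that of the pentafluorophenyl member -0.2 kcal/mol: a difference of 1.2 kcal/mol, and the trimethylsiloxy member lies lower.

At B3LYP-D3(BJ)/def2-TZVP, -2.6 kcal/mol is computed as the reaction energy of the trimethylsiloxy member, -2.0 kcal/mol as that of the pentafluorophenyl member: a difference of 0.6 kcal/mol, too close to call.

The difference, the pentafluorophenyl member's reaction energy less the trimethylsiloxy member's, is itself a reaction energy: that of a formal exchange, the pentafluorophenyl member's reaction run forwards and the trimethylsiloxy member's run backwards.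

Putting B3LYP-D3(BJ)/def2-TZVP in place of B3LYP-D3(BJ)/def2-SVP shifts the trimethylsiloxy member's reaction energy by -1.2 kcal/mol and the pentafluorophenyl member's by -1.8 kcal/mol; the difference between the two changes by 0.6 kcal/mol, from +1.2 kcal/mol to +0.6 kcal/mol.

From 71 reactions of this class 107 pairs were formed and counted: signs aside, the median is 1.8 kcal/mol for a reaction energy's shift and 0.2 kcal/mol for a difference's change, and 0.5 kcal/mol bounds the change in eight pairs out of ten; a lower member is named at B3LYP-D3(BJ)/def2-SVP in 39 pairs; at B3LYP-D3(BJ)/def2-TZVP that member stays lower in 37, gives way in none, and the call is too close in 2; this pair is one of the pairs counted for the class.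

For a pair of the class that was not counted, carry the difference at B3LYP-D3(BJ)/def2-SVP over unchanged; eight times out of ten the difference at B3LYP-D3(BJ)/def2-TZVP lies within 0.5 kcal/mol of that; of the 39 ranked pairs the ranking survives in 37; one reaction energy alone shifts by 1.8 kcal/mol in the median, at least double the 0.2 kcal/mol of a difference; the 0.5 kcal/mol reflects how the differences scatter, not how accurate either level is.

In this pair the difference changes by 0.6 kcal/mol, outside the rule's 0.5 kcal/mol; and a ranking is possible at B3LYP-D3(BJ)/def2-SVP (the trimethylsiloxy member lower) but not at B3LYP-D3(BJ)/def2-TZVP.

How often such an estimate holds was counted on some computed cases of the class; for further cases it may hold less often.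

B3LYP-D3(BJ)/def2-TZVP puts the reaction energies too low: on the same geometries ωB97M-V/def2-TZVP gives +2.0 kcal/mol for the trimethylsiloxy member and +2.6 kcal/mol for the pentafluorophenyl member. In electronic energy each step is therefore uphill, not downhill.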